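Which bonds, named by their atom labels, have to be made and broken in `C/[N+:7]([CH2-:9])=[CH:8]/C#N.N#CC[CH:6]=[CH2:2]>>C[N:7]1[CH2:9][CH2:2][C@@H:6](CC#N)[C@@H:8]1C#N`?

The step drawn here, read from left to right, is a 1,3-dipolar cycloaddition of an azomethine ylide to an alkene.

Two bonds form, C8-C6 and C9-C2. C6-C2 and N7-C8 each drop to a single bond. The drawing shows no bond that breaks, and no atom leaves either molecule.

What does the ylide bring to these changes? It offers a chain of three atoms: C9, N7 and C8. C9 is a methylene end with two hydrogens and a formal negative charge. N7 carries a formal positive charge and a methyl group; it is joined to C9 by a single bond and to C8 by a double bond. C8 bears one hydrogen and a cyano group.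

What does the alkene bring? Its double bond joins C6 and C2. C2 is a terminal methylene with two hydrogens. C6 bears one hydrogen and a cyanomethyl group, and the cyano group of that substituent stands one carbon away from C6.

Which end of one molecule meets which end of the other? The methylene end C9 of the ylide bonds to the methylene end C2 of the alkene. C8, the carbon with the cyano group, bonds to C6, the carbon with the cyanomethyl group.

What is new in the product? It has one ring of five atoms, N7, C9, C2, C6 and C8, with no formal charge left on it. C6 and C8 are neighbours in that ring, and each is drawn as a stereocentre.

Gas phase, electronic energies, barriers from the complex of the two partners; the geometries come from B3LYP-D3(BJ)/def2-SVP. Counted from the separated molecules this step's barrier at B3LYP/def2-SVP is 6.9 kcal/mol: the two first bind to a complex 3.3 kcal/mol below them, and it is from that complex that the climb to the saddle point starts; so the barriers here count from it. Keep basis-set superposition in mind: with a double-zeta basis, partners that sit close use each other's basis functions, so the complex and the saddle point both come out a few kcal/mol too low relative to the separated molecules.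

At B3LYP/def2-SVP this step's barrier is 10.2 kcal/mol, at B3LYP-D3(BJ)/def2-SVP 8.0 kcal/mol: a move by -2.2 kcal/mol. Among the 308 steps of its class computed alike the median move is -2.1 kcal/mol; between -3.2 kcal/mol and -1.3 kcal/mol lie eight of ten: this step lies inside that span. For a next step of this class computed alike: add the class's median to the barrier at B3LYP/def2-SVP and allow for 1.1 kcal/mol: in eight of ten or more of these steps the sum lay that near the barrier at B3LYP-D3(BJ)/def2-SVP. For this step too the sum came within the allowance: 8.1 kcal/mol, 0.1 kcal/mol from its barrier at B3LYP-D3(BJ)/def2-SVP; without the median added the miss is 2.2 kcal/mol; this step is one of the 308 steps counted.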